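In `C[CH:9](C)[CH:8]=[C:5]=O>>C[C:9]1(C)[C:5](=O)[CH2:8]1` the bonds to make are C8-H9 and C9-C5, and the bond to break is C9-H9. The steps classed with this one are steps that start from one molecule, taken from a public data set and computed anew; they share one pattern of bonds with it: a carbon-carbon bond forms, a carbon-hydrogen bond forms, a carbon-hydrogen bond breaks and a carbon-carbon double bond becomes a single bond. The class takes in which changing bonds share an atom and leaves out all else in a structure; in size the members go up to 9 non-hydrogen atoms. The starting material is one molecule, isopropylketene, `C[CH:9](C)[CH:8]=[C:5]=O`. Its chain ends in the ketene unit: C5 carries the oxygen by a double bond and is joined by a second double bond to C8. C8 bears one hydrogen, and its remaining bond runs to C9. C9 is the branch point of the isopropyl group: it bears two methyl groups and H9, its one hydrogen. H9 passes from C9 to its neighbour C8. The new bond from C9 goes to C5, the carbon that holds the oxygen, and C8-C5 drops to a single bond. At the saddle point the reacting atoms C5, C8, C9 and H9 form a ring of four atoms. The product, `C[C:9]1(C)[CH2:8][C:5]1=O`, is a cyclopropanone: new in it is a three-membered carbon ring of C5, C8 and C9, with C5 now a ring carbonyl carbon, C8 a methylene carbon bearing H9 and its earlier hydrogen, and C9 a carbon with no hydrogen left. Geometries from B3LYP-D3(BJ)/def2-SVP; on them electronic energies in the gas phase, barriers from the minimum at the reactant end of the path. At B3LYP/def2-SVP this step's barrier is 71.9 kcal/mol, at B3LYP-D3(BJ)/def2-SVP 71.5 kcal/mol: a move by -0.4 kcal/mol. Eight of ten of the 53 steps of its class computed alike show a move between -0.6 kcal/mol and +0.7 kcal/mol, with a median of +0.1 kcal/mol: this step lies inside that span. The class's median move is small, +0.1 kcal/mol, so it is the allowance that counts; the barrier at B3LYP-D3(BJ)/def2-SVP of a next step computed alike is estimated by its barrier at B3LYP/def2-SVP with the class's median added, give or take 0.7 kcal/mol: of the steps counted, eight of ten or more bear that out. With nothing added this step's barriers at B3LYP/def2-SVP and at B3LYP-D3(BJ)/def2-SVP lie 0.4 kcal/mol apart; the class's median added gives a sum of 72.0 kcal/mol, 0.5 kcal/mol away: within the allowance; for this one step adding the median widens the miss. This step belongs to the 53 steps counted.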